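Start at the reactant end of the path, with every bond still as drawn: `c1coc([C@H:10]2[C@H:7]3[CH:8]=[CH:11][C@H:1]([CH:4]=[CH:2]3)[CH2:3]2)c1>>[cH:11]1[cH:8][cH:7][cH:2][cH:4][cH:1]1.c1coc([CH:10]=[CH2:3])c1`. The step drawn here, read from left to right, is a retro-Diels-Alder loss of an alkene from a bicyclooctadiene to an arene. Take nothing on trust, and read the drawing atom by atom.

Which atoms are the bridgeheads? C7 and C1. C7 is bonded to C10, C8 and C2, and C1 is bonded to C3, C11 and C4. Three bridges run between these two atoms. C8 and C11 share a double bond, as do C2 and C4, while C10 and C3 share a single bond. Each pair of bridges closes a six-membered ring. Where is the furan ring? On C10, attached through the ring carbon next to oxygen. C3 is a methylene.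

What has to go? C7-C10 breaks, and C1-C3 breaks. Is that the whole change? It is not: C3-C10 rises to a double bond, and this pair of carbons leaves as the vinyl group on the furan. The six carbons C7, C8, C11, C1, C4 and C2 make up the ring of the arene, in which C7-C8, C7-C2, C11-C1 and C1-C4 gain double-bond character.

The drawing leaves two matters open: where the transition state lies, and how the two breaking bonds relate to each other. Heights need their terms fixed: the level is B3LYP-D3(BJ)/def2-SVP in the gas phase and the energies are given in electronic energy, unless something else is named; a barrier is counted from the minimum at the reactant end of the path. Bond orders need the same care: the bond orders are of Wiberg's kind, in the IAO basis.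

Where do C7-C10 and C1-C3 stand on the climb? At 26% of the stretch of the path in which the bonds change the electronic energy at B3LYP-D3(BJ)/def2-SVP in the gas phase is 17.6 kcal/mol above the minimum at the reactant end of the path, with C7-C10 at 2.10 Å (bond order 0.59), C1-C3 at 1.70 Å (0.83).

Where, then, is the saddle point? The transition state lies at 47% of the stretch of the path in which the bonds change.

How high is it? The calculation gives a barrier in electronic energy above the minimum at the reactant end of the path at B3LYP-D3(BJ)/def2-SVP in the gas phase that comes to 22.8 kcal/mol, beside a barrier in electronic energy above the minimum at the reactant end of the path at ωB97M-V/def2-TZVP//B3LYP-D3(BJ)/def2-SVP in the gas phase that comes to 31.7 kcal/mol.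

Is that position central when judged by the bonds themselves? Judged by how far the bond changes have come, the transition state is central.

Do C7-C10 and C1-C3 change together or one after the other? C7-C10 is further along than C1-C3 at the transition state. C7-C10 reaches half of its change at 38% of the stretch of the path in which the bonds change, and C1-C3 reaches half of its change at 54% of that stretch.

Does the path stop anywhere on the way? The path runs in one stage.

And what remains of C7-C10 and C1-C3 on the far side of the saddle point? At 95% of the stretch of the path in which the bonds change the electronic energy at B3LYP-D3(BJ)/def2-SVP in the gas phase is 1.3 kcal/mol above the minimum at the reactant end of the path, with C7-C10 at 2.70 Å (bond order 0.04), C1-C3 at 2.48 Å (0.08). The point at 95% of that stretch is not the path's end: its energy stands 16.7 kcal/mol above the minimum at the product end of the path. In the calculation the step comes out with a reaction energy of -15.4 kcal/mol in electronic energy between the minima at the two ends of the path at B3LYP-D3(BJ)/def2-SVP in the gas phase. With the geometries unchanged, a better level, ωB97M-V/def2-TZVP, gives this step a reaction energy of -8.4 kcal/mol.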